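How high is the barrier of the step below at each of five levels of theory, and what does going from one level to the others do to it?

The ring of atoms in which the bonds change has six members at the saddle point of the step `C[C:8]([O:9][C@H:3](Oc1ccccc1)[CH:4]=[CH2:2])=[CH2:6]>>C[C:8](=[O:9])[CH2:6][CH2:2]/[CH:4]=[CH:3]\Oc1ccccc1`. Its atoms, taken in turn, are C6, C8, O9, C3, C4 and C2, and its shape is a boat. As drawn, from left to right, this step is a Claisen-type [3,3]-sigmatropic rearrangement of an allyl vinyl or allyl aryl ether, sulfide or amine.

Read the reactant from its labels. C8 carries a methyl group and the methylene end C6, and it is bonded to O9. O9 is bonded to C3, which also carries a phenoxy group. C3 is bonded to C4, and C4 is joined by a double bond to the methylene end C2. The two ends of the chain, C6 and C2, are the atoms that meet: C6-C2 forms. At the other side of the ring, O9-C3 breaks. C8-O9 rises to a double bond, and C3-C4 rises to a double bond. C6-C8 drops to a single bond, and C4-C2 drops to a single bond. The phenoxy group stays on C3 in the product.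

The saddle point and the minima on both sides were optimised at B3LYP-D3(BJ)/def2-SVP, and every other level is a single point on those geometries. What does each of the other levels do to the barrier? What are the barriers themselves, and what are the reaction energies?

What follows is electronic energy at B3LYP-D3(BJ)/def2-SVP in the gas phase, with each barrier counted from the reactant at its lowest located minimum, wherever nothing else is named.

Take the shifts in turn. Going from B3LYP-D3(BJ)/def2-SVP to M06-2X/6-311+G(d,p)//B3LYP-D3(BJ)/def2-SVP, in electronic energy in the gas phase, raises the barrier, counted from the reactant at its lowest located minimum, by 7.0 kcal/mol. For the next level, going from B3LYP-D3(BJ)/def2-SVP to PBE0-D3(BJ)/def2-TZVP//B3LYP-D3(BJ)/def2-SVP, in electronic energy in the gas phase, raises the barrier, counted from the reactant at its lowest located minimum, by 1.8 kcal/mol. The remaining two levels share one functional and differ in basis set. With the first of these, going from B3LYP-D3(BJ)/def2-SVP to ωB97X-D/6-311+G(d,p)//B3LYP-D3(BJ)/def2-SVP, in electronic energy in the gas phase, raises the barrier, counted from the reactant at its lowest located minimum, by 5.0 kcal/mol. With the second, going from B3LYP-D3(BJ)/def2-SVP to ωB97X-D/def2-TZVP//B3LYP-D3(BJ)/def2-SVP, in electronic energy in the gas phase, raises the barrier, counted from the reactant at its lowest located minimum, by 5.8 kcal/mol.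

Now the barriers, in the same order of levels. In the calculation, the barrier in electronic energy above the reactant at its lowest located minimum in the gas phase, always with the saddle point and the minima on both sides as optimised at B3LYP-D3(BJ)/def2-SVP, comes to 25.3 kcal/mol at B3LYP-D3(BJ)/def2-SVP, 32.3 kcal/mol at M06-2X/6-311+G(d,p), 27.1 kcal/mol at PBE0-D3(BJ)/def2-TZVP, 30.3 kcal/mol at ωB97X-D/6-311+G(d,p) and 31.1 kcal/mol at ωB97X-D/def2-TZVP.

Now the reaction energies, again in that order. The step starts from the geometry's own level with a reaction energy of -18.7 kcal/mol between the reactant and the product, each at its lowest located minimum, in electronic energy at B3LYP-D3(BJ)/def2-SVP in the gas phase. The calculation then has a reaction energy of -17.9 kcal/mol between the reactant and the product, each at its lowest located minimum, in electronic energy at M06-2X/6-311+G(d,p)//B3LYP-D3(BJ)/def2-SVP in the gas phase. Next comes a reaction energy of -21.0 kcal/mol between the reactant and the product, each at its lowest located minimum, in electronic energy at PBE0-D3(BJ)/def2-TZVP//B3LYP-D3(BJ)/def2-SVP in the gas phase. After that stands a reaction energy of -21.7 kcal/mol between the reactant and the product, each at its lowest located minimum, in electronic energy at ωB97X-D/6-311+G(d,p)//B3LYP-D3(BJ)/def2-SVP in the gas phase. The final single point gives a reaction energy of -21.2 kcal/mol between the reactant and the product, each at its lowest located minimum, in electronic energy at ωB97X-D/def2-TZVP//B3LYP-D3(BJ)/def2-SVP in the gas phase.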